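What could the forecaster see, and what not? It had the two drawn structures, the list of bonds that change, and the method. It had no energy and no distance from the calculation.

What do the structures show? The reactant is `C=[C:9]1C[C@:5]1(C)/[C:3](O)=[CH:4]\C`, a three-membered ring that holds C9 and C5. C9 bears a double bond to a methylene group outside the ring. C5 bears a methyl group and the carbon C3, which bears the hydroxyl group and is doubly bonded to C4. The product is `C=[C:9]1C[C:5](C)=[C:3](O)[C@H:4]1C`, a five-membered ring.

Which bonds change between the two drawings? C5-C9 breaks and C9-C4 forms. C5-C3 rises to a double bond, and C3-C4 drops to a single bond. The four reacting atoms C9, C5, C3 and C4 form a ring of four at the transition state.

How did the forecaster reason toward the barrier? The forecaster pictured a shift of C9 from one terminus of the three-carbon unit C5, C3, C4 to the other, with radical character on both fragments. It reasoned, mistakenly, that the unpaired electron at C9 would be shared with the outer methylene carbon; C9 would in fact be a vinyl radical, with that electron in an orbital at right angles to the π bond. It reasoned that C5 would become one terminus of an allyl radical, to which the hydroxyl group and the methyl groups should add stabilisation; it was probably wrong about the hydroxyl group, which sits on the middle carbon C3, where the singly occupied orbital has a node. The forecaster expected the opening of the small ring to release much energy. The forecaster concluded that the barrier should lie below that of an unsubstituted parent system.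

How did it reason toward the geometry? The forecaster expected C5-C9 to be stretched but not severed. It thought that the new contact C9-C4 would still be long, since it pictured the two fragments facing each other at a distance beyond that of a normal bond. The forecaster judged that the transition state would be central.

What does the saddle point look like? The calculation gives lengths of 2.06 Å for C9-C4 and 1.74 Å for C5-C9 at the transition state. A word on terms: by bond order is meant the Wiberg bond order in the IAO basis, by charge the IAO charge, at B3LYP-D3(BJ)/def2-SVP on the data set's geometries. The calculation gives a C9-C4 bond order of 0.47 at the transition state and a C5-C9 bond order of 0.63. The other two sides of the four-membered ring show a C5-C3 bond order of 1.28 and a C3-C4 bond order of 1.31. On how far each has come: C9-C4 has made 47% of its change in bond order, and C5-C9 has made 35% of its change in bond order. The calculation also gives a synchronicity of 0.85 at the transition state.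

How high is the barrier? On the convention: the level is B3LYP-D3/TZVP in the gas phase and the energies are given in electronic energy, unless something else is named; a barrier is counted from the reactant as the data set optimised it on its own. The saddle point and the energies, at B3LYP-D3/TZVP, come from the RGD1 data set, which assigned the saddle point to this reaction with a trained classifier and reports no path followed from it at a DFT level; ours, on the data set's geometries, are the bond orders and charges, at B3LYP-D3(BJ)/def2-SVP. The calculation gives a barrier in electronic energy at B3LYP-D3/TZVP in the gas phase (above the reactant as the data set optimised it on its own) that comes to 57.8 kcal/mol. Between the two sides it gives a -34.0 kcal/mol reaction energy in electronic energy at B3LYP-D3/TZVP in the gas phase (between the molecules of the two sides, each as the data set optimised it on its own). For the way back it gives a reverse barrier of 91.8 kcal/mol in electronic energy at B3LYP-D3/TZVP in the gas phase (above the product as the data set optimised it on its own).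

What became of each item? On the barrier: the blind forecast of 36.0 kcal/mol for the barrier in electronic energy at B3LYP-D3/TZVP in the gas phase (above the reactant as the data set optimised it on its own) was 21.8 kcal/mol too low. On the forming bond: the blind forecast of 2.45 Å for C9-C4 at the transition state was 0.39 Å too long. On the breaking bond: the forecast of 2.15 Å for C5-C9 was 0.41 Å too long. On the position of the transition state: the blind forecast that the transition state would be central holds: this is a central transition state.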